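I start with the groups on the reacting atoms. The step as drawn: `CCOC(=O)[C:5]1=[CH:8][C@H:6](C)[N:1]=[N:3][CH2:2]1>>CCOC(=O)[C:5](/[CH:8]=[CH:6]\C)=[CH2:2].[N:1]#[N:3]`. The reactant has a six-membered ring. C6 carries a methyl group and one hydrogen. C5 carries the ester group. C2 is a methylene next to C5. C8 bears one hydrogen and sits between C5 and C6. N1 is bonded to C6, and N3 is bonded to C2.

Now the changes. C6-N1 and C2-N3 break. C8-C5 drops to a single bond. C6-C8 rises to a double bond. C5-C2 rises to a double bond. N3-N1 rises to a triple bond. The ester group stays on C5. As drawn, from left to right, this step is a retro-Diels-Alder loss of dinitrogen from a 3,6-dihydropyridazine to a diene.

I set down the forecaster's reasoning before any number. The forecaster reasoned that both bonds would break through a single transition state, in one stage. It reasoned that C6-N1 would break before C2-N3. The forecaster thought a stretched C6-N1 would leave an allylic fragment over C6, C8 and C5, with the methyl group at one terminus and the ester group at the other. It thought both termini would stabilize partial radical or charge character. A stretched C2-N3 would instead put the ester group on the central carbon of its allylic fragment. The forecaster thought the ester group would help little there. The forecaster guessed the height of the barrier from the strong driving force toward dinitrogen and a conjugated diene. It judged that the transition state would be central. The forecaster reasoned that the bonds to nitrogen would have to stretch a good way, and that the driving force would pull the saddle toward the reactant side.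

I have that written down. Now I walk the path from the reactant end. What follows is electronic energy at B3LYP-D3(BJ)/def2-SVP in the gas phase wherever nothing else is named, with each barrier counted from the minimum at the reactant end of the path. The charges are IAO charges and the bond orders are of Wiberg's kind, in the IAO basis.

The bonds to watch are C6-N1 and C2-N3. At 26% of the stretch of the path in which the bonds change the electronic energy at B3LYP-D3(BJ)/def2-SVP in the gas phase is 10.9 kcal/mol above the minimum at the reactant end of the path, with C6-N1 at 1.87 Å (bond order 0.60), C2-N3 at 1.70 Å (0.72).

Where does the transition state lie? The transition state lies at 33% of the stretch of the path in which the bonds change. On the place of that saddle, the blind forecast that the transition state would be central holds: the two breaking bonds have made 41% of their change in bond order at the transition state, on average: by that measure (under 40% early, over 60% late) it is central; where it lies on the way, in per cent of the stretch, is another measure.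

How high is it? The calculation gives a barrier in electronic energy above the minimum at the reactant end of the path at ωB97M-V/def2-TZVP//B3LYP-D3(BJ)/def2-SVP in the gas phase that comes to 15.6 kcal/mol. Right beside it stands a barrier in electronic energy above the minimum at the reactant end of the path at B3LYP-D3(BJ)/def2-SVP in the gas phase that comes to 11.7 kcal/mol. The blind forecast of 27.0 kcal/mol for the barrier in electronic energy above the minimum at the reactant end of the path at B3LYP-D3(BJ)/def2-SVP in the gas phase lies 15.3 kcal/mol over the calculated value.

The sequence: the blind forecast that C6-N1 would change before C2-N3 along the path has the numbers leaning for it: they put C6-N1 ahead, though not by enough on every measure for a firm call. The forecast that the path would run in one stage holds: along the path the bonds change in one stage.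

I return to C6-N1 and C2-N3 on the far side of the saddle. At 76% of the stretch of the path in which the bonds change the electronic energy at B3LYP-D3(BJ)/def2-SVP in the gas phase is 7.1 kcal/mol below the minimum at the reactant end of the path, with C6-N1 at 2.33 Å (bond order 0.11), C2-N3 at 2.23 Å (0.14). At 76% of that stretch the path is not yet at its end: the energy there lies 23.0 kcal/mol above the minimum at the product end of the path. The step has a -30.1 kcal/mol reaction energy in electronic energy between the minima at the two ends of the path at B3LYP-D3(BJ)/def2-SVP in the gas phase.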